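`C[c:6]1[cH:9][cH:1]c(=O)o[cH:7]1.CC(C)(C)[C:5]#[CH:4]>>CC(C)(C)[C:5]1=[CH:4][C@H:7]2OC(=O)[C@@H:1]1[CH:9]=[C:6]2C`

`C[c:6]1[cH:9][cH:1]c(=O)o[cH:7]1.FC(F)(F)[C:5]#[CH:4]>>C[C:6]1=[CH:9][C@@H:1]2C(=O)O[C@H:7]1[CH:4]=[C:5]2C(F)(F)F`

The two reactions drawn here belong to one class: read from left to right, each is a Diels-Alder reaction of a 2-pyrone with an alkyne.

The single change between the two structures is the group on C5: the tert-butyl member carries a tert-butyl group there, the trifluoromethyl member a trifluoromethyl group. C5 is the internal carbon of a terminal alkyne, triple-bonded to C4, which bears a hydrogen. The pyrone is the same molecule in both reactions: a six-membered unsaturated lactone with one methyl group. Its ring carbons C1, C9, C6 and C7 make up the diene, with C1-C9 and C6-C7 drawn as double bonds; C1 stands next to the carbonyl carbon, C7 next to the ring oxygen, and the methyl group sits on C6. In both reactions two bonds form, C1-C5 and C7-C4, and no bond is drawn as breaking. C1-C9 and C6-C7 each drop to a single bond, C9-C6 rises to a double bond, and C5-C4, triple in the alkyne, is double in the product. The changed group therefore stands directly on an atom that gains a bond. Each product is a bridged bicyclic lactone with C1 and C7 as bridgeheads, linked by three bridges: the lactone unit, C9-C6 with the methyl group on C6, and C5-C4 with the changed group on C5.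

A barrier means, for both members, the height above the separated molecules; no lower barrier is named where the two lie within 1.0 kcal/mol; the numbers compared are electronic energies in the gas phase; one set of geometries, from B3LYP-D3(BJ)/def2-SVP, serves both levels. The tert-butyl member comes to a barrier of 23.7 kcal/mol at M06-2X/def2-TZVP, the trifluoromethyl member to one of 20.1 kcal/mol; the gap is 3.6 kcal/mol, and the lower barrier is the trifluoromethyl member's. At ωB97M-V/def2-TZVP the barrier is 23.2 kcal/mol for the tert-butyl member and 19.7 kcal/mol for the trifluoromethyl member, a gap of 3.5 kcal/mol with the trifluoromethyl member as the lower. The barriers move by -0.5 kcal/mol for the tert-butyl member and by -0.4 kcal/mol for the trifluoromethyl member between M06-2X/def2-TZVP and ωB97M-V/def2-TZVP: the gap (the trifluoromethyl member's barrier less the tert-butyl member's) goes from -3.6 kcal/mol to -3.5 kcal/mol and so moves by 0.1 kcal/mol. For the 533 pairs counted in this class, which 315 reactions make up, a barrier's move has a median size of 0.5 kcal/mol, a gap's move one of 0.3 kcal/mol, and eight of ten gaps move by no more than 0.6 kcal/mol; 319 of the pairs have a gap that is called at M06-2X/def2-TZVP: at ωB97M-V/def2-TZVP the order is kept in 273 of these, turned round in none and too close to call in 46; this pair is one of those counted. For a further pair of this class, the gap at ωB97M-V/def2-TZVP is estimated as the gap at M06-2X/def2-TZVP, plus or minus 0.6 kcal/mol in eight cases of ten; a barrier by itself moves by 0.5 kcal/mol in the median, more than a gap (0.3 kcal/mol) but less than twice as far; what is counted is how the change of level carries through a pair, not the error of either level. With 0.1 kcal/mol, the move of this pair's gap lies within the 0.6 kcal/mol that eight of ten keep; and the order stands: the lower barrier is the trifluoromethyl member's at M06-2X/def2-TZVP and at ωB97M-V/def2-TZVP.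

How often such an estimate holds was counted on some computed cases of the class; for further cases it may hold less often.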